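The two reactants are `[CH2:3]=[CH:1]/[CH:2]=[CH:5]/Cl` and `[CH2:9]=[C:4](Cl)C(=O)OC`. In the first, a chain of four carbons runs C5, C2, C1, C3; C5 bears a chlorine, while C3 is an unsubstituted methylene end. In the second, C4 carries both a chlorine and the methyl ester group, and its neighbour C9 is again a plain methylene end. The product `COC(=O)[C@@:4]1(Cl)[CH2:3][CH:1]=[CH:2][C@@H:5](Cl)[CH2:9]1` is a six-membered carbocycle. To reach it, C3-C4 forms and C5-C9 forms, C1-C2 rises to a double bond, and each of C3-C1, C2-C5 and C4-C9 drops to a single bond. The reacting atoms make a ring of six at the transition state, which is endo, with the four-carbon chain s-cis.

From the structures alone, the forecaster reasoned that chlorine and ester on one carbon should make the two-carbon partner a willing one. It thought that the chlorine on the chain would take something away from the chain's readiness to react. The forecaster judged that the pairing of ends drawn here should cost somewhat more than the opposite pairing. It also expected the turn of the chain into its s-cis form to be part of the climb. For the reaction energy, the forecaster argued that trading two pi bonds for two sigma bonds should release much energy, and that the fully substituted ring carbon would take some of it back.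

A word on convention comes before any energy: the level is ωB97M-V/def2-TZVP//B3LYP-D3(BJ)/def2-SVP in the gas phase and the energies are given in electronic energy, unless something else is named; a barrier is counted from the separated molecules. For this saddle point the calculation finds a barrier in electronic energy above the separated molecules at ωB97M-V/def2-TZVP//B3LYP-D3(BJ)/def2-SVP in the gas phase that comes to 17.8 kcal/mol. On the height of the climb, the blind forecast of 20.0 kcal/mol for the barrier in electronic energy above the separated molecules at ωB97M-V/def2-TZVP//B3LYP-D3(BJ)/def2-SVP in the gas phase lies 2.2 kcal/mol over the calculated value. The blind forecast of -35.0 kcal/mol for the reaction energy in electronic energy between the separate, relaxed molecules of the two sides at ωB97M-V/def2-TZVP//B3LYP-D3(BJ)/def2-SVP in the gas phase lies 14.3 kcal/mol over the calculated value.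

The same saddle point can be quoted in other kinds of energy. As the next kind, going from electronic energy to electronic energy with zero-point energy at B3LYP-D3(BJ)/def2-SVP in the gas phase raises the barrier, counted from the separated molecules, by 1.6 kcal/mol. For the thermal step, going from electronic energy to enthalpy at B3LYP-D3(BJ)/def2-SVP in the gas phase moves the barrier, counted from the separated molecules, by 0.9 kcal/mol, which counts as about the same. The free energy of activation is the difference in free energy between the transition state and the chosen starting point, with the thermal and entropic terms of the vibrations, rotations and translations counted in. Quoted in that kind, the step has a barrier in free energy (harmonic, 1 atm) above the separated molecules at ωB97M-V/def2-TZVP//B3LYP-D3(BJ)/def2-SVP in the gas phase that comes to 33.0 kcal/mol. With the low modes treated otherwise, the result is a barrier in free energy (low modes after Grimme, 1 atm) above the separated molecules at ωB97M-V/def2-TZVP//B3LYP-D3(BJ)/def2-SVP in the gas phase that comes to 33.5 kcal/mol. Changing the standard state of the harmonic value leaves a barrier in free energy (harmonic, 1 M) above the separated molecules at ωB97M-V/def2-TZVP//B3LYP-D3(BJ)/def2-SVP in the gas phase that comes to 31.1 kcal/mol.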